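`N#C[c:5]1[cH:1][cH:3]o[cH:9]1.COC[C:8](C)=[S:6]`

What happens to this reaction when the methoxymethyl group on C8 is replaced by an oxazol-2-yl group?

Start with the drawings. The methoxymethyl member is `N#C[c:5]1[cH:1][cH:3]o[cH:9]1.COC[C:8](C)=[S:6]>>COC[C@:8]1(C)[C@H:9]2O[C@H:3]([CH:1]=[C:5]2C#N)[S:6]1`, and the oxazol-2-yl member is `N#C[c:5]1[cH:1][cH:3]o[cH:9]1.C[C:8](c1ncco1)=[S:6]>>C[C@@:8]1(c2ncco2)[C@H:9]2O[C@H:3]([CH:1]=[C:5]2C#N)[S:6]1`. In both, the furan ring carries a cyano group on C5, next to C9, and C9 and C3 are the two ring carbons bonded to the ring oxygen. The partner has a methyl group on C8 and a sulfur, S6, double-bonded to C8. Two bonds form: C9-C8 and C3-S6. The varied group stands directly on C8, an atom that gains a bond, and next to S6, the atom that gains the other. Everything else in the two reactions is identical.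

That leaves some open questions. Does the barrier change, and by how much? Which of the new bonds responds at the transition state, and where does the charge sit?

Take the energies now. Throughout, the level is ωB97M-V/def2-TZVP//B3LYP-D3(BJ)/def2-SVP in the gas phase, the energies are given in electronic energy and a barrier is counted from the separated molecules, unless something else is named. In the calculation, from the oxazol-2-yl member to the methoxymethyl member the barrier in electronic energy above the separated molecules at ωB97M-V/def2-TZVP//B3LYP-D3(BJ)/def2-SVP in the gas phase goes down by 2.4 kcal/mol, from 11.1 kcal/mol to 8.7 kcal/mol.

Next, the two transition states side by side. A word on terms: by bond order is meant the Wiberg bond order in the IAO basis, by charge the IAO charge, at B3LYP-D3(BJ)/def2-SVP. The group stands on C8. The bond to ask about now is C9-C8. The two members are about the same in the share of its change in bond order that C9-C8 has made, the charge on C9 and the charge on C3, all at the transition state.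

Then comes the other new bond, C3-S6. How far has it come? The share of its change in bond order that C3-S6 has made at the transition state of the methoxymethyl member, 37%, is smaller than that at the transition state of the oxazol-2-yl member, 49%. Within the oxazol-2-yl member, C3-S6 and C9-C8 are about equally far along at the transition state of the oxazol-2-yl member. Along the path as a whole, the transition state is central in both members.

And where does each path end? Here the calculation places the two products apart: the reaction energy in electronic energy between the separate, relaxed molecules of the two sides at ωB97M-V/def2-TZVP//B3LYP-D3(BJ)/def2-SVP in the gas phase for the oxazol-2-yl member, -11.5 kcal/mol, is higher than that for the methoxymethyl member, -16.3 kcal/mol. A second comparison of the barriers comes from the calculation too: the barrier in electronic energy above the separated molecules at B3LYP-D3(BJ)/def2-SVP in the gas phase for the oxazol-2-yl member, 8.3 kcal/mol, is higher than that for the methoxymethyl member, 3.6 kcal/mol.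

Now the charges on the two atoms of C8-S6, a bond that drops to a single bond in the product. The charge on C8 at the transition state of the methoxymethyl member, -0.07 e, is more positive than that at the transition state of the oxazol-2-yl member, -0.11 e, and the charge on S6 at the transition state of the oxazol-2-yl member, -0.05 e, is more positive than that at the transition state of the methoxymethyl member, -0.13 e.

Does the charge on S6 go along with the barrier in this pair?

In this pair the lower barrier in electronic energy above the separated molecules at ωB97M-V/def2-TZVP//B3LYP-D3(BJ)/def2-SVP in the gas phase goes with the more negative charge on S6 at the transition state.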